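`C[C:7]([O:4][C@@H:1](C1CC1)[CH:2]=[CH2:9])=[NH:8]`

The bond to be made is N8-C9 and the bond to be broken is O4-C1, in the step `C[C:7]([O:4][C@@H:1](C1CC1)[CH:2]=[CH2:9])=[NH:8]>>C[C:7](=[O:4])[NH:8][CH2:9]/[CH:2]=[CH:1]\C1CC1`. The step drawn here, read from left to right, is a [3,3]-sigmatropic rearrangement of an allylic imidate to an amide (the Overman type).

In the reactant, O4 links C7 to C1. C7 carries a methyl group and a double bond to N8, and N8 bears one hydrogen. C1 carries one hydrogen, a three-membered carbon ring and the vinyl unit, whose double bond joins C2 to the methylene end C9. In the product, N8 is bonded to C7 and C9, and O4 is bonded to C7 alone. As drawn, C7-O4 rises to a double bond and N8-C7 drops to a single bond. Along the allyl chain, C1-C2 rises to a double bond and C2-C9 drops to a single bond.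

The saddle point and the minima on both sides were optimised at B3LYP-D3(BJ)/def2-SVP in the gas phase. At the saddle point, the reacting atoms form a ring of six atoms in a chair shape. Every other level here is a single point on those structures, so this account concerns one saddle point and its two minima. How high is the barrier at each level? What reaction energy does each level give? By how much does each barrier differ from the one at the level of the geometry?

For the energies, energies are given in electronic energy at B3LYP-D3(BJ)/def2-SVP in the gas phase and a barrier is counted from the reactant at its lowest located minimum, unless something else is named. The optimisation level itself gives a barrier of 36.0 kcal/mol at B3LYP-D3(BJ)/def2-SVP in the gas phase, in electronic energy, above the reactant at its lowest located minimum. The first single point gives a barrier of 34.4 kcal/mol at B3LYP-D3(BJ)/def2-TZVP//B3LYP-D3(BJ)/def2-SVP in the gas phase, in electronic energy, above the reactant at its lowest located minimum. The second gives a barrier of 43.3 kcal/mol at M06-2X/6-31G(d)//B3LYP-D3(BJ)/def2-SVP in the gas phase, in electronic energy, above the reactant at its lowest located minimum. The third gives a barrier of 41.3 kcal/mol at ωB97M-V/def2-TZVP//B3LYP-D3(BJ)/def2-SVP in the gas phase, in electronic energy, above the reactant at its lowest located minimum.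

Now the other end of the step, where the amide stands. The optimisation level gives a reaction energy of -19.8 kcal/mol at B3LYP-D3(BJ)/def2-SVP in the gas phase, in electronic energy, between the reactant and the product, each at its lowest located minimum. The first single point gives a reaction energy of -18.5 kcal/mol at B3LYP-D3(BJ)/def2-TZVP//B3LYP-D3(BJ)/def2-SVP in the gas phase, in electronic energy, between the reactant and the product, each at its lowest located minimum. The second gives a reaction energy of -16.2 kcal/mol at M06-2X/6-31G(d)//B3LYP-D3(BJ)/def2-SVP in the gas phase, in electronic energy, between the reactant and the product, each at its lowest located minimum. The third gives a reaction energy of -16.2 kcal/mol at ωB97M-V/def2-TZVP//B3LYP-D3(BJ)/def2-SVP in the gas phase, in electronic energy, between the reactant and the product, each at its lowest located minimum.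

That leaves the barriers set against the level of the geometry, in the same sequence. For the first single point, from B3LYP-D3(BJ)/def2-SVP to B3LYP-D3(BJ)/def2-TZVP//B3LYP-D3(BJ)/def2-SVP the barrier, counted from the reactant at its lowest located minimum, falls by 1.6 kcal/mol; both barriers are in electronic energy in the gas phase. For the second, from B3LYP-D3(BJ)/def2-SVP to M06-2X/6-31G(d)//B3LYP-D3(BJ)/def2-SVP the barrier, counted from the reactant at its lowest located minimum, rises by 7.3 kcal/mol; both barriers are in electronic energy in the gas phase. For the third, from B3LYP-D3(BJ)/def2-SVP to ωB97M-V/def2-TZVP//B3LYP-D3(BJ)/def2-SVP the barrier, counted from the reactant at its lowest located minimum, rises by 5.3 kcal/mol; both barriers are in electronic energy in the gas phase.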